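The hydroxymethyl member is drawn as `C[N+:8](=[CH2:1])[N-:9]C(=O)C(F)(F)F.C[C:6](CO)=[CH2:4]>>C[N:8]1[CH2:1][CH2:4][C@@:6](C)(CO)[N:9]1C(=O)C(F)(F)F`, and the methoxy member as `C[N+:8](=[CH2:1])[N-:9]C(=O)C(F)(F)F.CO[C:6](C)=[CH2:4]>>CO[C@@:6]1(C)[N:9](C(=O)C(F)(F)F)[N:8](C)[CH2:1][CH2:4]1`. The two reactions shown share their class: either one, taken from left to right as drawn, is a 1,3-dipolar cycloaddition of an azomethine imine to an alkene.

One group is swapped between the two: on C6 of the alkene, the hydroxymethyl member has a hydroxymethyl group where the methoxy member has a methoxy group. On the left-hand side of each reaction stand two molecules. One is the azomethine imine, identical in both: N8 carries a methyl group and a positive charge and is double-bonded to the methylene carbon C1, and N9, bonded to N8, carries a negative charge and the trifluoroacetyl group. The other is the alkene, with a methylene end C4 double-bonded to C6, which also bears a methyl group. The right-hand side of each reaction is one molecule built around a saturated five-membered ring.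

C1-C4 and N9-C6 are the two new bonds, and they close this ring. C1-N8 drops to a single bond, C4-C6 drops to a single bond, and the charges on N8 and N9 are gone. The changed group sits directly on C6, one of the atoms whose bonds change, on both sides of each reaction: on the left C6 is an alkene carbon, on the right a ring carbon bonded to N9. In the methoxy member the group's oxygen is bonded to C6; in the hydroxymethyl member a methylene carbon stands between C6 and the oxygen.

Reactants and products keep their gas-phase structures, and the solvent model is applied to these in a single-point calculation; reaction energies are ranked with their signs, the more negative being the lower, and not ranked at 1.0 kcal/mol or less apart; neither the kind of energy nor the level changes: each number is an electronic reaction energy at B3LYP-D3(BJ)/def2-SVP; one definition serves both members: right-hand side less left-hand side, taken between the separate, relaxed molecules of the two sides. For the reaction energy in the gas phase the calculation returns -50.1 kcal/mol for the hydroxymethyl member and -39.1 kcal/mol for the methoxy member: the hydroxymethyl member is lower in reaction energy by 11.0 kcal/mol. In a conductor-like polarizable continuum model of acetonitrile the hydroxymethyl member shows a reaction energy of -44.1 kcal/mol, the methoxy member one of -34.9 kcal/mol; the hydroxymethyl member's reaction energy is the lower of the two, by 9.2 kcal/mol. The difference, the methoxy member's reaction energy less the hydroxymethyl member's, is what a formal exchange would cost or give: the methoxy member's reaction forwards together with the hydroxymethyl member's backwards. The step from the gas phase to the conductor-like model of acetonitrile changes the reaction energy of the hydroxymethyl member by +6.0 kcal/mol and that of the methoxy member by +4.2 kcal/mol; that takes the difference from +11.0 kcal/mol to +9.2 kcal/mol: a change of 1.8 kcal/mol. The count for this class covers 288 pairs built from 303 reactions: a pair's difference changes by a median of 0.8 kcal/mol, against 5.5 kcal/mol for a reaction energy alone, both as sizes; in eight pairs out of ten the change is 1.6 kcal/mol or less; of 200 pairs with a lower member in the gas phase, that member is still the lower in the conductor-like model of acetonitrile in 165, the other one in 3, and the call is too close in 32; this pair was itself counted for the class. If a further pair from the class is to be judged, the difference in the conductor-like model of acetonitrile can be put equal to the one in the gas phase, a rule that is off by 1.6 kcal/mol or less eight times out of ten; in 165 of the 200 ranked pairs the lower member stays the same; a difference changes by 0.8 kcal/mol in the median, a reaction energy on its own shifts by 5.5 kcal/mol: at least twice as much; whether the continuum model is right in itself, these counts do not say. The rule, applied to this pair, misses by 1.8 kcal/mol, outside the 1.6 kcal/mol allowed; the hydroxymethyl member stays the lower member, in the gas phase and in the conductor-like model of acetonitrile.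

How often such an estimate holds was counted on some computed cases of the class; for further cases it may hold less often.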